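`O=c1o[cH:8][c:4](-c2ccccc2)[cH:1][cH:5]1.[CH:7]#[CH:3]>>O=C1O[C@H:8]2[C:4](c3ccccc3)=[CH:1][C@@H:5]1[CH:7]=[CH:3]2`

`O=c1o[cH:8][c:4](-c2ccccc2)[cH:1][cH:5]1.Br[C:3]#[CH:7]>>O=C1O[C@H:8]2[C:4](c3ccccc3)=[CH:1][C@@H:5]1[CH:7]=[C:3]2Br`

As drawn, from left to right, either reaction is a Diels-Alder reaction of a 2-pyrone with an alkyne.

The single change between the two structures lies on the alkyne: the hydrogen member carries a hydrogen atom on C3, and the bromo member carries a bromine atom there. The alkyne is thus ethyne in the hydrogen member and bromoethyne in the bromo member, and its other carbon, C7, bears a hydrogen atom in both. The second molecule is the same in both members: a pyrone, a six-membered lactone ring in which the ring oxygen links the carbonyl carbon to C8, and the ring runs on through C4 and C1 to C5, which is bonded to the carbonyl carbon. C4 bears a phenyl group. The diene is the four-carbon run C8, C4, C1, C5, and the alkyne bridges its two ends. In both members C5-C7 forms and C8-C3 forms, and no bond breaks as drawn. C1-C4 rises to a double bond, C5-C1 drops to a single bond, and C4-C8 drops to a single bond. C7-C3, a triple bond in the alkyne, is a double bond in the product. The changed group therefore stands directly on a reacting atom, one that gains a new bond. Each product is a bridged bicyclic lactone with C8 and C5 as bridgeheads, spanned by the lactone unit, by C4-C1 and by C7-C3.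

Each structure is the one optimised at B3LYP-D3(BJ)/def2-SVP, whatever the level of its energy; a gap is called only where it is larger than 1.0 kcal/mol; both members' barriers are counted from the separated molecules; the barriers are told in electronic energy, in the gas phase. At B3LYP/def2-SVP, the hydrogen member has a barrier of 24.8 kcal/mol and the bromo member one of 26.2 kcal/mol; between the two lies a gap of 1.4 kcal/mol, the hydrogen member being the lower. At B3LYP-D3(BJ)/def2-SVP the calculation gives 17.6 kcal/mol for the hydrogen member and 16.6 kcal/mol for the bromo member; at 1.0 kcal/mol apart the two are too close to call. The change from B3LYP/def2-SVP to B3LYP-D3(BJ)/def2-SVP moves the hydrogen member's barrier by -7.2 kcal/mol and the bromo member's by -9.6 kcal/mol; the gap between the two, counted as the bromo member's barrier less the hydrogen member's, changes from +1.4 kcal/mol to -1.0 kcal/mol, by 2.4 kcal/mol. Taking the counted pairs of the class together, 533 pairs of 315 reactions, the median size of a barrier's move is 9.3 kcal/mol, that of a gap's move 0.9 kcal/mol; 2.0 kcal/mol or less holds for eight of ten gaps; where the gap is called at B3LYP/def2-SVP, in 329 pairs, the order holds at B3LYP-D3(BJ)/def2-SVP in 238, turns in 6 and is too close to call in 85; the count holds this pair too. Should a further pair of this class come up, the gap at B3LYP/def2-SVP carries over to B3LYP-D3(BJ)/def2-SVP as it is, within 2.0 kcal/mol in eight cases of ten; a barrier by itself moves by 9.3 kcal/mol in the median, at least twice as far as a gap (0.9 kcal/mol); these numbers are on the change of level alone, not on how true either level is. The gap of this pair moves by 2.4 kcal/mol, which lies beyond the 2.0 kcal/mol of eight in ten; the pair's order, called at B3LYP/def2-SVP, comes too close to call at B3LYP-D3(BJ)/def2-SVP.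

How often such an estimate holds was counted on some computed cases of the class; for further cases it may hold less often.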